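Here is what we draw on the board: `CO/[CH:8]=[CH:7]/[CH:4]=[CH:1]/C.FC(F)C[CH:5]=[O:2]>>CO[C@@H:8]1[CH:7]=[CH:4][C@H:1](C)[O:2][C@@H:5]1CC(F)F`. The diene `C/[CH:1]=[CH:4]/[CH:7]=[CH:8]/OC` carries a methoxy group on C8 at one end and a methyl group on C1 at the other. In the aldehyde `[O:2]=[CH:5]CC(F)F`, the carbonyl carbon C5 bears a methylene group, and that methylene bears a difluoromethyl group. Two bonds form, and we mark C8-C5 as one new bond and C1-O2 as the other. These two close the six-membered ring of `CO[C@@H:8]1[CH:7]=[CH:4][C@H:1](C)[O:2][C@@H:5]1CC(F)F`. On the diene, C8-C7 drops to a single bond, C4-C1 drops to a single bond, and C7-C4 rises to a double bond. On the aldehyde, C5-O2 drops to a single bond.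

The step drawn here, read from left to right, is a hetero-Diels-Alder reaction of a diene with a heterodienophile.

From the structures one would expect the methoxy group on C8 to raise the electron density of the diene. The forecaster reasoned that the main interaction should be donation from the diene into the empty orbital of the carbonyl. The forecaster argued that the inductive pull of the difluoromethyl group should lower that accepting orbital. Both substituents were expected to lower the barrier. The forecaster still judged that an uncatalyzed carbonyl partner would be demanding because its pi bond should be strong and polar. It expected a barrier somewhat below that of plain butadiene with an aldehyde. For the overall energy the forecaster reasoned that two pi bonds would be traded for two sigma bonds. It argued that the strong carbonyl pi bond should make the step less exothermic than an all-carbon case. The forecaster concluded that the product would still be favoured.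

Now we need energies. The level is ωB97M-V/def2-TZVP//B3LYP-D3(BJ)/def2-SVP in the gas phase, the energies are given in electronic energy and a barrier is counted from the separated molecules, unless something else is named. The calculation takes the endo path, where the six reacting atoms form a ring at the transition state. How high is the climb? The calculation gives a barrier that comes to 23.1 kcal/mol above the separated molecules, in electronic energy at ωB97M-V/def2-TZVP//B3LYP-D3(BJ)/def2-SVP in the gas phase. The blind forecast of 21.0 kcal/mol for the barrier in electronic energy above the separated molecules at ωB97M-V/def2-TZVP//B3LYP-D3(BJ)/def2-SVP in the gas phase lies 2.1 kcal/mol under the calculated value.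

Next we hold the structures still and change only the method. Keeping the structures of the saddle point and of the minima on both sides as B3LYP-D3(BJ)/def2-SVP gave them, the barrier in electronic energy above the separated molecules in the gas phase is 18.0 kcal/mol at B3LYP-D3(BJ)/def2-SVP, 21.8 kcal/mol at M06-2X/6-311+G(d,p), 20.3 kcal/mol at M06-2X/6-31G(d), 16.5 kcal/mol at PBE0-D3(BJ)/def2-SVP and 23.1 kcal/mol at ωB97M-V/def2-TZVP. We now take the geometry's own level as our reference and go through the others in turn. Set against B3LYP-D3(BJ)/def2-SVP, PBE0-D3(BJ)/def2-SVP//B3LYP-D3(BJ)/def2-SVP lowers the barrier, counted from the separated molecules, by 1.5 kcal/mol; both barriers are in electronic energy in the gas phase. Next on the board, set against B3LYP-D3(BJ)/def2-SVP, M06-2X/6-31G(d)//B3LYP-D3(BJ)/def2-SVP raises the barrier, counted from the separated molecules, by 2.3 kcal/mol; both barriers are in electronic energy in the gas phase. To close the comparison, set against B3LYP-D3(BJ)/def2-SVP, M06-2X/6-311+G(d,p)//B3LYP-D3(BJ)/def2-SVP raises the barrier, counted from the separated molecules, by 3.8 kcal/mol; both barriers are in electronic energy in the gas phase.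

Where does the step lead? We find a -21.7 kcal/mol reaction energy between the minima at the two ends of the path, in electronic energy at ωB97M-V/def2-TZVP//B3LYP-D3(BJ)/def2-SVP in the gas phase. We also have a -17.3 kcal/mol reaction energy between the minima at the two ends of the path, in electronic energy at B3LYP-D3(BJ)/def2-SVP in the gas phase. The two sides show a -26.3 kcal/mol reaction energy between the separate, relaxed molecules of the two sides, in electronic energy at ωB97M-V/def2-TZVP//B3LYP-D3(BJ)/def2-SVP in the gas phase. The blind forecast of -16.0 kcal/mol for the reaction energy in electronic energy between the separate, relaxed molecules of the two sides at ωB97M-V/def2-TZVP//B3LYP-D3(BJ)/def2-SVP in the gas phase lies 10.3 kcal/mol over the calculated value.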